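Start with what you can read straight off the drawing, `C[Se@:5](=[O:6])[C:4](C)([CH3:1])CC#N`. Selenium Se5 carries three groups: a methyl group, a doubly bonded oxygen O6, and the carbon C4. What sits on C4? Two methyl groups and a methylene group, and that methylene carbon in turn bears a cyano group. So C4, the carbon bound to selenium, has neighbours of two kinds, and both kinds carry hydrogens.

Which hydrogen goes to O6? That question is the fork, and you have two answers to follow.

The first answer is the methyl hydrogen path: `C[Se@:5](=[O:6])[C:4](C)(CC#N)[CH3:1]>>C[Se:5][OH:6].C[C:4](CC#N)=[CH2:1]`. Here O6 takes H1 from the methyl carbon C1. Read the bonds: H1-O6 forms, H1-C1 breaks, C4-Se5 breaks, C1-C4 rises to a double bond, and Se5-O6 drops to a single bond. On this path the reacting atoms form a ring of five atoms at the transition state. Out come `C[Se]O` and `C=C(C)CC#N`.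

The second answer is the methylene hydrogen path: `C[Se@@:5](=[O:6])[C:4](C)(C)[CH2:7]C#N>>C[Se:5][OH:6].C[C:4](C)=[CH:7]C#N`. The reactant is drawn here as the mirror image of the one above, but either enantiomer can take either path. Now H7 leaves the methylene carbon C7, the one with the cyano group. H7-O6 forms, H7-C7 breaks, C4-Se5 breaks, C7-C4 rises to a double bond, and Se5-O6 drops to a single bond. Out come `C[Se]O` again and `CC(C)=CC#N`, where the new double bond stands next to the cyano group. So the bonds that change are of the same kinds on both paths, and what differs is the carbon that gives up its hydrogen.

What should you look for, then? The forecaster reasoned that the carbon losing its hydrogen would take on partial negative charge. It expected the cyano group on C7 to stabilise that charge. It also expected the cyano group to conjugate with the nascent double bond. The forecaster reasoned that C1 would have neither effect to draw on. The forecaster thought that the conjugated product would be the more stable one, and that some of this would be felt at the transition state. The forecaster expected that the methylene hydrogen path would have the lower barrier, and it guessed the size of the gap as well.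

Unless something else is named, barriers are counted from the reactant at its lowest located minimum and given in electronic energy, in the gas phase, at ωB97M-V/def2-TZVP//B3LYP-D3(BJ)/def2-SVP. On the order of the two barriers, the blind forecast that the methylene hydrogen path would have the lower barrier holds: the barrier in electronic energy above the reactant at its lowest located minimum at ωB97M-V/def2-TZVP//B3LYP-D3(BJ)/def2-SVP in the gas phase on the methylene hydrogen path, 18.2 kcal/mol, is lower than that on the methyl hydrogen path, 24.9 kcal/mol. The blind forecast of 3.0 kcal/mol for the gap by which the methylene hydrogen path would lie below the other, both barriers taken in electronic energy above the reactant at its lowest located minimum at ωB97M-V/def2-TZVP//B3LYP-D3(BJ)/def2-SVP in the gas phase, came out 3.7 kcal/mol too small.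

Now walk each path to its transition state. Before any word on how far a bond has come, fix the terms: the bond orders are of Wiberg's kind, in the IAO basis and the charges are IAO charges, at B3LYP-D3(BJ)/def2-SVP.

What do you find at the saddle point of the methyl hydrogen path? The optimised structure has 1.31 Å for H1-O6 and 1.30 Å for H1-C1 and 2.54 Å for C4-Se5 at the transition state of the methyl hydrogen path. How do these three bonds stand against one another? At the transition state of the methyl hydrogen path, H1-C1 and H1-O6 are about equally far along, and at the transition state of the methyl hydrogen path, C4-Se5 and H1-O6 are about equally far along.

Now the methylene hydrogen path. Its saddle point shows 1.26 Å for H7-O6 and 1.36 Å for H7-C7 and 2.35 Å for C4-Se5 at the transition state of the methylene hydrogen path. At the transition state of the methylene hydrogen path, H7-C7 and H7-O6 are about equally far along, and H7-C7 is further along than C4-Se5 at the transition state of the methylene hydrogen path. And where does each saddle point stand along its own path? The transition state is central in both paths.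

Next, the two barriers side by side. The barrier in electronic energy above the reactant at its lowest located minimum at ωB97M-V/def2-TZVP//B3LYP-D3(BJ)/def2-SVP in the gas phase of the methyl hydrogen path lies 6.7 kcal/mol above that of the methylene hydrogen path. On that gap, the methylene hydrogen path is favoured over the methyl hydrogen path, of the paths computed.

You may ask how the two sides of each reaction compare. The reaction energy in electronic energy between the separate, relaxed molecules of the two sides at ωB97M-V/def2-TZVP//B3LYP-D3(BJ)/def2-SVP in the gas phase on the methylene hydrogen path, -2.0 kcal/mol, is lower than that on the methyl hydrogen path, 2.8 kcal/mol. And how far does the gap hang on the level? The barrier in electronic energy above the reactant at its lowest located minimum at B3LYP-D3(BJ)/def2-SVP in the gas phase on the methylene hydrogen path, 11.9 kcal/mol, is lower than that on the methyl hydrogen path, 17.2 kcal/mol.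

What about the atoms at the saddle points? The two paths are about the same in the charge on C4 and the charge on O6, all at the transition state. Selenium is another matter: the charge on Se5 at the transition state of the methyl hydrogen path, 0.70 e, is more negative than that at the transition state of the methylene hydrogen path, 0.78 e. Then comes the bond that both paths break: C4-Se5 at the transition state of the methyl hydrogen path, 2.54 Å, is longer than that bond at the transition state of the methylene hydrogen path, 2.35 Å.

Does the C4-Se5 distance at the transition state go along with the barrier?

In this pair the lower barrier in electronic energy above the reactant at its lowest located minimum at ωB97M-V/def2-TZVP//B3LYP-D3(BJ)/def2-SVP in the gas phase goes with the shorter C4-Se5 distance at the transition state.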